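Start with what sits around the reacting atoms in this drawing: `CC(C)C[N+:3]([B-:1](F)(F)[CH2:7][CH:6]=[CH2:9])=[CH2:4]>>CC(C)C[N:3]([B:1](F)F)[CH2:4][CH2:9][CH:6]=[CH2:7]`. As drawn, from left to right, this step is a transfer of the allyl group from boron to the imine carbon within the adduct of an allylborane with an imine, over a ring of six, giving an aminoborane. On the left, B1 carries two fluorines and an allyl chain, bound through its methylene end C7, and B1 is joined to the nitrogen N3. The chain runs C7, C6, C9, with its double bond between C6 and C9. N3 carries an isobutyl group, and the imine carbon C4 is a plain methylene end, drawn double to N3. The allyl carbons and C4 carry hydrogens alone. As drawn, B1 bears a formal negative charge and N3 a formal positive one. On the right stands a neutral molecule with no formal charges, an aminoborane with a four-carbon chain on N3 that runs C4, C9, C6, C7 and ends in a terminal alkene. One bond is new on the product side: C9-C4 forms, and it joins the alkene end of the allyl chain to the imine carbon. One bond is gone: C7-B1 breaks, so the carbon that held boron becomes the end of the new alkene. C6-C7 rises to a double bond. C9-C6 drops to a single bond, and N3-C4 drops to a single bond as well. For both reaction energies the reactant side's energy is taken off the product side's: a difference between the reactant and the product, each at its lowest located minimum; energies, geometries and harmonic frequencies alike come from B3LYP-D3(BJ)/def2-SVP, gas phase; in this class one molecule becomes another. This step's reaction energy is -24.8 kcal/mol in electronic energy and -22.9 kcal/mol with zero-point energy: a correction of +1.9 kcal/mol. Zero-point energy is what vibrations hold even at absolute zero, and the correction is its change from the reactant side to the product side; no molecule is gained or lost here, so the correction reflects stiffer or softer vibrations, not more or fewer of them. Whatever the class, over 17,607 computed steps in which one molecule becomes another, the largest with 26 non-hydrogen atoms, 0.0 kcal/mol is the median correction, and from -0.9 kcal/mol to +1.9 kcal/mol lie four in five; a step of an unknown class can go by the rule by the count of molecules: its electronic reaction energy alone, with a margin of 1.9 kcal/mol. Among 192 counted steps of this class the median correction is +1.8 kcal/mol; +1.5 kcal/mol to +2.1 kcal/mol holds four in five; this step's own correction lies inside that range. The class's rule gives a further step's reaction energy with zero-point energy as its electronic reaction energy plus 1.8 kcal/mol, and its margin is 0.3 kcal/mol (how far that range reaches from its median: at least four in five of the counted steps stay within that margin); it is the correction's spread that the margin measures: how accurate the reaction energy is at this level is another matter. Worked on this step, the rule by the count of molecules keeps -24.8 kcal/mol; the calculation has -22.9 kcal/mol; the two lie 1.9 kcal/mol apart, inside the count's margin of 1.9 kcal/mol. The class's rule on this step: -24.8 kcal/mol plus 1.8 kcal/mol gives -23.0 kcal/mol, which lies 0.1 kcal/mol from the computed -22.9 kcal/mol, inside the class's margin of 0.3 kcal/mol; on this step the class's rule is the closer of the two.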